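`Cl[c:9]1o[cH:7][cH:2][cH:1]1.N#Cc1cccc([CH:5]=[O:8])c1`

Notes to self, chlorofuran plus aldehyde. The chlorine sits on C9, right beside the ring oxygen of the furan. C7, on the other side of that oxygen, carries a hydrogen. C5 is the aldehyde carbon: it carries a hydrogen, is double-bonded to O8, and is attached to a benzene ring with a cyano group meta to it.

The step as drawn: `Cl[c:9]1o[cH:7][cH:2][cH:1]1.N#Cc1cccc([CH:5]=[O:8])c1>>N#Cc1cccc([C@H:5]2[C@H:7]3O[C@:9](Cl)([CH:1]=[CH:2]3)[O:8]2)c1`.

The step drawn here, read from left to right, is a hetero-Diels-Alder reaction of a diene with a heterodienophile.

Reading the two sides against each other, two new bonds appear, C7-C5 and C9-O8. C5-O8 drops to a single bond, C2-C1 rises to a double bond, and C7-C2 and C1-C9 drop to single bonds. In the product, C9 keeps its chlorine and the ring oxygen and also carries O8, while the ring oxygen still joins C9 to C7. The transition state is exo, with the reacting atoms in a ring of six atoms.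

What is open? How high is the barrier of this one saddle point? How far does that number move with the kind of energy? What happens when the method changes on the same geometries, and when a medium surrounds the molecules?

For the reference numbers, here the level is ωB97M-V/def2-TZVP//B3LYP-D3(BJ)/def2-SVP in the gas phase, energies are told in electronic energy and a barrier is measured from the separated molecules, save where something else is named.

The saddle point comes with a 22.9 kcal/mol barrier above the separated molecules, in electronic energy at ωB97M-V/def2-TZVP//B3LYP-D3(BJ)/def2-SVP in the gas phase.

Now the kinds of energy, one at a time. With the zero-point term, the step has a 24.1 kcal/mol barrier above the separated molecules, in electronic energy with zero-point energy at ωB97M-V/def2-TZVP//B3LYP-D3(BJ)/def2-SVP in the gas phase. Enthalpy comes next, with a 23.4 kcal/mol barrier above the separated molecules, in enthalpy at ωB97M-V/def2-TZVP//B3LYP-D3(BJ)/def2-SVP in the gas phase. Moving on to free energy, the step has a 37.5 kcal/mol barrier above the separated molecules, in free energy (harmonic, 1 atm) at ωB97M-V/def2-TZVP//B3LYP-D3(BJ)/def2-SVP in the gas phase. With the low modes treated after Grimme, the step carries a 38.4 kcal/mol barrier above the separated molecules, in free energy (low modes after Grimme, 1 atm) at ωB97M-V/def2-TZVP//B3LYP-D3(BJ)/def2-SVP in the gas phase.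

The standard state of a dissolved species is the reference concentration at which its free energy is counted. Counted on a concentration, the harmonic treatment gives a 35.6 kcal/mol barrier above the separated molecules, in free energy (harmonic, 1 M) at ωB97M-V/def2-TZVP//B3LYP-D3(BJ)/def2-SVP in the gas phase. The low-mode treatment gives a 36.5 kcal/mol barrier above the separated molecules, in free energy (low modes after Grimme, 1 M) at ωB97M-V/def2-TZVP//B3LYP-D3(BJ)/def2-SVP in the gas phase.

Next the method, with the geometries held. Here one set of structures, the saddle point and the minima on both sides as optimised at B3LYP-D3(BJ)/def2-SVP, gives a barrier in electronic energy above the separated molecules in the gas phase of 22.3 kcal/mol at B3LYP-D3(BJ)/def2-SVP, 21.4 kcal/mol at B3LYP-D3(BJ)/6-31G(d), 22.7 kcal/mol at M06-2X/6-311+G(d,p), 23.4 kcal/mol at ωB97X-D/def2-SVP and 22.9 kcal/mol at ωB97M-V/def2-TZVP. Taking the methods singly, from B3LYP-D3(BJ)/def2-SVP to B3LYP-D3(BJ)/6-31G(d)//B3LYP-D3(BJ)/def2-SVP the barrier, counted from the separated molecules, moves by 0.9 kcal/mol: the two values count as about the same; both barriers are in electronic energy in the gas phase. Likewise, from B3LYP-D3(BJ)/def2-SVP to M06-2X/6-311+G(d,p)//B3LYP-D3(BJ)/def2-SVP the barrier, counted from the separated molecules, moves by 0.4 kcal/mol: the two values count as about the same; both barriers are in electronic energy in the gas phase. And for the third one, from B3LYP-D3(BJ)/def2-SVP to ωB97X-D/def2-SVP//B3LYP-D3(BJ)/def2-SVP the barrier, counted from the separated molecules, rises by 1.1 kcal/mol; both barriers are in electronic energy in the gas phase.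

Last, the medium around the molecules. Going from the gas phase to a conductor-like polarizable continuum model of acetonitrile at B3LYP-D3(BJ)/def2-SVP, in electronic energy, moves the barrier, counted from the separated molecules, by 0.1 kcal/mol: the two values count as about the same. Likewise, going from the gas phase to the SMD (solvation model based on density) continuum model of acetonitrile at B3LYP-D3(BJ)/def2-SVP, in electronic energy, moves the barrier, counted from the separated molecules, by 0.2 kcal/mol: the two values count as about the same. Now a different solvent: going from the gas phase to a conductor-like polarizable continuum model of toluene at B3LYP-D3(BJ)/def2-SVP, in electronic energy, moves the barrier, counted from the separated molecules, by 0.1 kcal/mol: the two values count as about the same. Likewise, going from the gas phase to the SMD (solvation model based on density) continuum model of toluene at B3LYP-D3(BJ)/def2-SVP, in electronic energy, moves the barrier, counted from the separated molecules, by 0.2 kcal/mol: the two values count as about the same.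

And where does the step lead? The path shows a reaction energy of 12.7 kcal/mol between the minima at the two ends of the path, in electronic energy at B3LYP-D3(BJ)/def2-SVP in the gas phase. The step has a reaction energy of 4.8 kcal/mol between the minima at the two ends of the path, in electronic energy at ωB97M-V/def2-TZVP//B3LYP-D3(BJ)/def2-SVP in the gas phase.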